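Notes to self on a pair of ring closures. Start with the drawn structures. The amino member is `C=[C:2]=[N:6][C:9](N)=[C:1](C)C` and the hydroxy member is `C=[C:2]=[N:6][C:9](O)=[C:1](C)C`. The reacting chain runs C1, C9, N6, C2. C1 carries two methyl groups. C2 is the middle carbon of a cumulated unit with a terminal methylene end on one side and N6 on the other. C9 sits between C1 and N6 and carries the one group that differs, amino or hydroxy. C1-C2 forms, and the four labelled atoms make a four-membered ring, as in `C=[C:2]=[N:6][C:9](N)=[C:1](C)C>>C=[C:2]1[N:6]=[C:9](N)[C:1]1(C)C`. Along the way C9-C1 and C2-N6 each drop to a single bond and C9-N6 rises to a double bond. The varied group is not on an end of the new bond but on the carbon joined directly to C1.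

What would one guess from that alone? The forecaster pictured a polarized closure in which electron density would flow from C1 into C2. It reasoned that a lone pair on the group at C9 would push density through the double bond onto C1. The forecaster held that nitrogen should share its lone pair more readily than oxygen. The amino compound was therefore expected to close with the lower barrier, and the gap was expected to be the usual one between a nitrogen and an oxygen donor.

Now the energies need a convention: unless something else is named, an energy here is an electronic energy at ωB97M-V/def2-TZVP on geometries from B3LYP-D3(BJ)/def2-SVP in the gas phase, and a barrier is counted from the minimum at the reactant end of the path. On the two barriers: the blind forecast that the amino member would have the lower barrier holds: the barrier in electronic energy above the minimum at the reactant end of the path at ωB97M-V/def2-TZVP//B3LYP-D3(BJ)/def2-SVP in the gas phase for the hydroxy member, 31.2 kcal/mol, is higher than that for the amino member, 28.8 kcal/mol. Going from one member to the other, the calculation gives that the barrier in electronic energy above the minimum at the reactant end of the path at ωB97M-V/def2-TZVP//B3LYP-D3(BJ)/def2-SVP in the gas phase of the hydroxy member lies 2.4 kcal/mol above that of the amino member.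

Next the transition states, starting with the new bond. The calculation finds that C1-C2 at the transition state of the amino member, 2.18 Å, and that bond at the transition state of the hydroxy member, 2.15 Å, are about the same. Where on the path does each saddle point sit? A convention comes in here: bond orders are Wiberg bond orders in the IAO basis, at B3LYP-D3(BJ)/def2-SVP. For one member the transition state of the amino member is early, and for its partner the transition state of the hydroxy member is central.

Where does each step end? According to the calculation, the reaction energy in electronic energy between the minima at the two ends of the path at ωB97M-V/def2-TZVP//B3LYP-D3(BJ)/def2-SVP in the gas phase for the hydroxy member, -12.5 kcal/mol, is higher than that for the amino member, -15.4 kcal/mol.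

For a check at the level of the geometries, the calculation gives a barrier for the amino member of 29.7 kcal/mol in electronic energy above the minimum at the reactant end of the path at B3LYP-D3(BJ)/def2-SVP in the gas phase. Its counterpart is a barrier for the hydroxy member of 33.0 kcal/mol in electronic energy above the minimum at the reactant end of the path at B3LYP-D3(BJ)/def2-SVP in the gas phase.

Back to the size of the effect: the blind forecast of 3.0 kcal/mol for the gap by which the amino member would lie below the other, both barriers taken in electronic energy above the minimum at the reactant end of the path at ωB97M-V/def2-TZVP//B3LYP-D3(BJ)/def2-SVP in the gas phase, came out 0.6 kcal/mol too large, which counts as a hit.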